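Which bonds change in the step `c1n[cH:2][n:1][n:8][cH:6]1.C[C:9]#[C:7]C=O>>C[c:9]1[cH:6]cn[cH:2][c:7]1C=O.[N:8]#[N:1]`, and where does this step stand in its class? C7 of the alkyne carries a formyl group and C9 carries a methyl group, while C2 and C6 of the triazine each carry one hydrogen atom. As drawn, from left to right, this step is a Diels-Alder reaction of a triazine or pyridazine with an alkyne in which dinitrogen leaves in the same kinetic step. From the saddle point the path followed at this level leads down to the aromatic ring and dinitrogen and passes the bicyclic adduct's geometry without stopping at a minimum. The triazine is a six-membered ring with three nitrogen atoms. N1 and N8 are bonded to each other, with C2 on N1 and C6 on N8. The third nitrogen atom is bonded to C2 and to an unlabelled ring carbon, which is in turn bonded to C6. The alkyne is a chain of four carbon atoms with its triple bond between C9 and C7. The product side holds two molecules, a pyridine and dinitrogen. The pyridine is a six-membered ring with one nitrogen atom. Two bonds are new: C6-C9 forms and C2-C7 forms. Two bonds are gone: C6-N8 breaks and N1-C2 breaks. N1 and N8 leave the ring as dinitrogen, and N8-N1, a ring bond in the triazine, is the triple bond of that molecule. C9-C7, the triple bond of the alkyne, is a ring bond of the pyridine. In the pyridine, C7 with its formyl group is bonded to C2, which is bonded to the ring nitrogen, and C9 with its methyl group is bonded to C6. By reaction energy is meant the difference between the separate, relaxed molecules of the two sides; all energies are electronic energies in the gas phase; only the level of the energy changes: the geometries are those of B3LYP-D3(BJ)/def2-SVP. The reaction energy of this step is -101.1 kcal/mol at B3LYP-D3(BJ)/def2-SVP, -103.3 kcal/mol at ωB97M-V/def2-TZVP; that is a shift of -2.2 kcal/mol. Within the class, over 156 counted steps, shifts run from -3.2 kcal/mol to -1.1 kcal/mol in eight cases of ten, with a median of -2.1 kcal/mol; this step is among those counted and lies inside that span. As to a further step of the class, the class's rule gives its reaction energy at ωB97M-V/def2-TZVP as the one at B3LYP-D3(BJ)/def2-SVP less 2.1 kcal/mol; the margin is 1.1 kcal/mol, as far as that span reaches from the median; the margin tells how well the one level can stand in for the other in this class, not how accurate either is. Worked on this step, -101.1 kcal/mol less 2.1 kcal/mol makes -103.2 kcal/mol, against -103.3 kcal/mol at ωB97M-V/def2-TZVP; 0.1 kcal/mol apart, inside the margin.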